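In `C[CH:3]=[C:4]=O.O=[C:1]=[CH:9]Br>>C[C@@H:3]1[C:4](=O)[C@@H:9](Br)[C:1]1=O` the bonds to be made are C3-C1 and C4-C9, and the bonds that change order are C3-C4 and C9-C1. The step drawn here, read from left to right, is a [2+2] cycloaddition of two ketenes to a cyclobutane-1,3-dione. The molecule on the left, `C[CH:3]=[C:4]=O`, is methylketene, whose cumulated unit runs from C3 through C4 to an oxygen atom. C3 carries a methyl group and a hydrogen atom, and C4 carries double bonds to C3 and to oxygen and no substituent. The partner, `O=[C:1]=[CH:9]Br`, is bromoketene, whose cumulated unit runs from C9 through C1 to an oxygen atom. C9 carries a bromine atom and a hydrogen atom, and C1 carries double bonds to C9 and to oxygen and no substituent. Each molecule therefore offers two reacting carbons: a terminal one with substituents, C3 or C9, and a central one with oxygen, C4 or C1. Each new bond joins a terminal carbon of one molecule to the central carbon of the other. C3-C1 forms between the methyl-bearing carbon of methylketene and the central carbon of bromoketene. C4-C9 forms between the central carbon of methylketene and the bromine-bearing carbon of bromoketene. C3-C4 drops to a single bond, and C9-C1 drops to a single bond. The product, `C[C@H:3]1[C:1](=O)[C@H:9](Br)[C:4]1=O`, contains a new four-membered ring of C3, C4, C9 and C1, in which the ketone carbons C4 and C1 stand opposite each other. The methyl-bearing C3 and the bromine-bearing C9 occupy the other two corners, and each of them is a stereocentre with one hydrogen atom. B3LYP-D3(BJ)/def2-SVP, gas phase, for energies, geometries and harmonic frequencies alike; in this class two molecules meet at the saddle point, and both barriers count from the separated molecules. The energy that vibrations keep at absolute zero, the zero-point energy, differs between starting point and saddle point: that difference is added. 9.0 kcal/mol in electronic energy, 10.7 kcal/mol with zero-point energy: a correction of +1.7 kcal/mol. Over 99 counted reactions of the class: a median of +1.2 kcal/mol, +0.7 kcal/mol to +1.7 kcal/mol for four in five. What to try on a further reaction of the class: add 1.2 kcal/mol, allow a margin of 0.5 kcal/mol; at least four cases in five stayed inside that. For this reaction the sum is 10.2 kcal/mol, the computed barrier 10.7 kcal/mol: a gap of 0.5 kcal/mol, inside the margin.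

How often such an estimate holds was counted on some computed cases of the class; for further cases it may hold less often.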